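Which bonds have to be made and broken in `CN(C)C(=O)c1ccc[c:6](-[c:7]2[n:5][o:1][c:8](=O)[o:2]2)c1>>CN(C)C(=O)c1ccc[c:6]([N:5]=[C:7]=[O:2])c1.O=[C:8]=[O:1]`, and what stands on each side of this step?

The step drawn here, read from left to right, is a loss of carbon dioxide from a dioxazolone to an isocyanate (the Lossen type).

One bond forms, C6-N5, and three break: C6-C7, N5-O1 and C8-O2. In the same step C7-O2 rises to a double bond, and O1-C8 rises to a double bond as well. One molecule stands on the left of the arrow and two stand on the right.

The reactant, `CN(C)C(=O)c1ccc[c:6](-[c:7]2[n:5][o:1][c:8](=O)[o:2]2)c1`, is a benzene ring with two substituents meta to each other: a dimethylamide group and a dioxazolone, which is a five-membered ring. C6 is the benzene carbon that bears the dioxazolone, and it carries no hydrogen. C7 is the dioxazolone carbon bonded to C6, and its neighbours in the ring are N5 and O2. O1 links N5 to C8. C8 is bonded to O1 and O2 and bears a carbonyl oxygen outside the ring. N5 carries no hydrogen and has no partner outside the ring.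

On the product side, C6 passes from C7 to N5, and this gives `CN(C)C(=O)c1ccc[c:6]([N:5]=[C:7]=[O:2])c1`, an aryl isocyanate. In it, C7 stands between N5 and O2, with a double bond to each and no further substituent. The other product is `O=[C:8]=[O:1]`, carbon dioxide, whose carbon C8 holds O1 and the carbonyl oxygen of the dioxazolone, each by a double bond.

The energies are electronic, in the gas phase; each reaction energy is taken between the separate, relaxed molecules of the two sides; the geometries come from B3LYP-D3(BJ)/def2-SVP and stay the same at both levels.

From B3LYP/def2-SVP to B3LYP-D3(BJ)/def2-SVP this step's reaction energy goes from -44.5 kcal/mol to -40.9 kcal/mol; the shift is +3.6 kcal/mol.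

In this class, with 256 steps counted, the shift has a median of +3.5 kcal/mol, eight of ten from +3.2 kcal/mol to +4.2 kcal/mol; this step, one of those counted, lies inside that span.

On a further step of the class, the class's rule gives that step's reaction energy at B3LYP-D3(BJ)/def2-SVP as the one at B3LYP/def2-SVP plus 3.5 kcal/mol, with a margin of 0.7 kcal/mol, as far as that span reaches from the median; it is the shift's spread that the margin measures: how near either level comes to the true value is another matter.

Worked on this step, -44.5 kcal/mol plus 3.5 kcal/mol makes -41.0 kcal/mol, against -40.9 kcal/mol at B3LYP-D3(BJ)/def2-SVP, a gap of 0.1 kcal/mol, inside the margin.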